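`COC/[CH:5]=[CH:1]/[CH2:3][B:4]1OCCO1`

A: B4-C5 has to form and B4-C3 has to break in `COC/[CH:5]=[CH:1]/[CH2:3][B:4]1OCCO1>>COC[C@@H:5]([CH:1]=[CH2:3])[B:4]1OCCO1`.
B: Take me through the left side, around the boron.
A: On the left B4 is bonded to C3, a methylene carbon. C3 is joined to C1, and C1 carries a double bond to C5. C5 bears a hydrogen and the methoxymethyl group. B4 also belongs to a five-membered ring with two oxygen atoms and two carbon atoms.
B: Now the right side.
A: There B4 is bonded to C5, which now holds four different groups: the boron ring, the methoxymethyl group, C1 and a hydrogen. C1-C5 drops to a single bond and C3-C1 rises to a double bond, so C3 becomes the methylene end of a terminal double bond. The five-membered ring is drawn alike on both sides.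
B: So B4 keeps its two oxygen atoms and trades one carbon partner for another, and C3, C1 and C5 stay joined as a chain on both sides, with C1 in the middle.
A: The step drawn here, read from left to right, is a 1,3-borotropic shift of an allylboron compound.
B: Which conventions do we use for the numbers?
A: For the energies, what follows is electronic energy at B3LYP-D3(BJ)/def2-SVP in the gas phase wherever nothing else is named, with each barrier counted from the minimum at the reactant end of the path. For the bonds, bond orders are Wiberg bond orders in the IAO basis.
B: Walk me along the path from the reactant end, with your eye on B4-C5 and B4-C3.
A: 1% into the stretch of the path in which the bonds change, the electronic energy at B3LYP-D3(BJ)/def2-SVP in the gas phase stands at 16.4 kcal/mol above the minimum at the reactant end of the path; B4-C5 is 2.53 Å long (bond order 0.09), B4-C3 is 1.56 Å long (0.93).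
B: Where does the transition state lie?
A: The transition state comes at 53% of the stretch of the path in which the bonds change.
B: How much of the change in the two bonds has happened at that point?
A: The two forming and breaking bonds have made 53% of their change in bond order at the transition state, on average: by that measure (under 40% early, over 60% late) it is central; where it lies on the way, in per cent of the stretch, is another measure.
B: How high is the barrier?
A: The calculation gives a 41.6 kcal/mol barrier in electronic energy above the minimum at the reactant end of the path at B3LYP-D3(BJ)/def2-SVP in the gas phase. Beside it stands a 41.3 kcal/mol barrier in electronic energy above the minimum at the reactant end of the path at ωB97M-V/def2-TZVP//B3LYP-D3(BJ)/def2-SVP in the gas phase. Along the path the bonds change in one stage.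
B: Now look at B4-C3 and B4-C5 again.
A: 74% into the stretch of the path in which the bonds change, the electronic energy at B3LYP-D3(BJ)/def2-SVP in the gas phase stands at 33.3 kcal/mol above the minimum at the reactant end of the path; B4-C5 is 1.61 Å long (bond order 0.81), B4-C3 is 2.20 Å long (0.22). At 74% of that stretch the path is not yet at its end: the energy there lies 30.6 kcal/mol above the minimum at the product end of the path. Next comes a reaction energy in electronic energy between the minima at the two ends of the path at B3LYP-D3(BJ)/def2-SVP in the gas phase that comes to 2.7 kcal/mol.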